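`c1cc([C@H:6]([CH:4]=[CH2:2])[S:9][C:8]#[N:7])ccn1>>c1cc(/[CH:6]=[CH:4]/[CH2:2][N:7]=[C:8]=[S:9])ccn1`

`C1CCC([C@@H:6]([CH:4]=[CH2:2])[S:9][C:8]#[N:7])C1>>C1CCC(/[CH:6]=[CH:4]/[CH2:2][N:7]=[C:8]=[S:9])C1`

As drawn, from left to right, either reaction is a [3,3]-sigmatropic rearrangement of an allylic cyanate or thiocyanate to an isocyanate or isothiocyanate.

Both reactions share the same reacting atoms: N7, C8, S9, C6, C4 and C2. Each starting molecule is a thiocyanate in which S9 is bonded to C6 and to the cyano carbon C8, whose triple bond runs to N7. C6 is a stereocentre carrying one hydrogen and the vinyl unit of C4 and C2. In the same step, the N7-C2 bond forms and the S9-C6 bond breaks. C8-S9 rises to a double bond, C6-C4 rises to a double bond, C4-C2 drops to a single bond, and N7-C8 becomes a double bond. The one group changed is the substituent on C6, an atom that loses a bond: the 4-pyridyl member carries there a pyridine ring attached through the carbon opposite the ring nitrogen, and the cyclopentyl member carries a saturated five-membered carbon ring. Neither ring contains a reacting atom. Each product is an isothiocyanate: N7 is bonded to the methylene carbon C2 and to C8, which ends in S9. The new C6-C4 double bond is drawn trans, and C6 bears the ring group and one hydrogen.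

Both levels use one set of geometries, optimised at B3LYP-D3(BJ)/def2-SVP; which barrier is the lower is said only for gaps over 1.0 kcal/mol; the kind of energy and the medium stay the same throughout: electronic energy, in the gas phase; both members' barriers are counted from the reactant at its lowest located minimum. At B3LYP/def2-SVP one finds a barrier of 13.6 kcal/mol for the 4-pyridyl member and of 16.7 kcal/mol for the cyclopentyl member: the 4-pyridyl member has the lower barrier, by 3.1 kcal/mol. The 4-pyridyl member's barrier stands at 12.7 kcal/mol and the cyclopentyl member's at 16.3 kcal/mol at B3LYP-D3(BJ)/def2-SVP: the 4-pyridyl member has the lower barrier, by 3.6 kcal/mol. Going from B3LYP/def2-SVP to B3LYP-D3(BJ)/def2-SVP, the barrier of the 4-pyridyl member moves by -0.9 kcal/mol, that of the cyclopentyl member by -0.4 kcal/mol; the cyclopentyl member's barrier less the 4-pyridyl member's makes a gap of +3.1 kcal/mol before the change and of +3.6 kcal/mol after, a move of 0.5 kcal/mol. Across 206 counted pairs of 148 reactions in this class, 1.5 kcal/mol is the median size of a barrier's move and 0.5 kcal/mol that of a gap's; eight of ten gaps move by 1.2 kcal/mol or less; counted over the 144 pairs whose gap is called at B3LYP/def2-SVP: the same order at B3LYP-D3(BJ)/def2-SVP in 132, the other order in none, too close to call in 12; the count takes in this pair too. Where a further pair of the class comes in, the gap at B3LYP/def2-SVP carries over to B3LYP-D3(BJ)/def2-SVP as it is, within 1.2 kcal/mol in eight cases of ten; a single barrier is another matter: its median move, 1.5 kcal/mol, is at least twice the gap's, 0.5 kcal/mol; none of these numbers says how accurate either level is. Worked on this pair: a move of 0.5 kcal/mol, within the allowance of 1.2 kcal/mol; the 4-pyridyl member has the lower barrier at B3LYP/def2-SVP and at B3LYP-D3(BJ)/def2-SVP alike: the order holds.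

How often such an estimate holds was counted on some computed cases of the class; for further cases it may hold less often.

With the geometries unchanged, a better level, ωB97M-V/def2-TZVP, gives barriers of 23.1 kcal/mol for the 4-pyridyl member and 24.8 kcal/mol for the cyclopentyl member.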